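`COC(OC)/[CH:6]=[CH:9]/[CH2:3][S@:1](C)=[O:2]`

What sits on the reacting atoms? C3 is a methylene carbon bonded to S1, and S1 also carries a methyl group and O2. C6 is an alkene carbon that bears the carbon with two methoxy groups, and C9 lies between C6 and C3. The step as drawn runs `COC(OC)/[CH:6]=[CH:9]/[CH2:3][S@:1](C)=[O:2]>>COC(OC)[C@@H:6]([CH:9]=[CH2:3])[O:2][S:1]C`.

Which bonds have to change? C6-O2 forms and C3-S1 breaks. C6-C9 drops to a single bond, C9-C3 rises to a double bond, and S1-O2 drops to a single bond. At the transition state the reacting atoms form a ring of five atoms. As drawn, from left to right, this step is a [2,3]-sigmatropic rearrangement of an allylic sulfoxide or selenoxide (the Mislow-Evans type).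

What should such a step cost? From the structures one would expect a closed loop in which the lost bond and the gained bond change at the same time. The forecaster reasoned that this loop would be geometrically easy and would need no separation of charge. It reasoned that the cyclic reorganization should dominate the barrier. And where should the step end? The forecaster argued that a terminal double bond would be less stable than the internal one of the reactant. It argued that the sulfur-oxygen bond of the sulfenate ester would be weaker than the strong, polar one of the sulfoxide. Some compensation might come from the two ether oxygens next to the new carbon-oxygen bond. Both changes were expected to cost energy, so the product side should lie uphill.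

How high is the saddle point, and by what count? What follows is electronic energy at ωB97M-V/def2-TZVP on geometries from B3LYP-D3(BJ)/def2-SVP in the gas phase wherever nothing else is named, with each barrier counted from the reactant at its lowest located minimum. The calculation gives a 26.0 kcal/mol barrier in electronic energy above the reactant at its lowest located minimum at ωB97M-V/def2-TZVP//B3LYP-D3(BJ)/def2-SVP in the gas phase. The blind forecast of 23.0 kcal/mol for the barrier in electronic energy above the reactant at its lowest located minimum at ωB97M-V/def2-TZVP//B3LYP-D3(BJ)/def2-SVP in the gas phase lies 3.0 kcal/mol under the calculated value.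

Does that number stay put when the kind of energy changes? Zero-point energy brings a 24.9 kcal/mol barrier in electronic energy with zero-point energy above the reactant at its lowest located minimum at ωB97M-V/def2-TZVP//B3LYP-D3(BJ)/def2-SVP in the gas phase. Enthalpy brings a 24.9 kcal/mol barrier in enthalpy above the reactant at its lowest located minimum at ωB97M-V/def2-TZVP//B3LYP-D3(BJ)/def2-SVP in the gas phase. The free energy comes to a 24.8 kcal/mol barrier in free energy (harmonic, 1 atm) above the reactant at its lowest located minimum at ωB97M-V/def2-TZVP//B3LYP-D3(BJ)/def2-SVP in the gas phase. The treatment of low modes after Grimme gives each vibration an entropy between that of a harmonic oscillator and that of a free rotor, closer to the rotor the softer the vibration, while zero-point energy and enthalpy stay harmonic. Treated that way, the low modes give a 24.8 kcal/mol barrier in free energy (low modes after Grimme, 1 atm) above the reactant at its lowest located minimum at ωB97M-V/def2-TZVP//B3LYP-D3(BJ)/def2-SVP in the gas phase. Changing the standard state brings a 24.8 kcal/mol barrier in free energy (harmonic, 1 M) above the reactant at its lowest located minimum at ωB97M-V/def2-TZVP//B3LYP-D3(BJ)/def2-SVP in the gas phase and a 24.8 kcal/mol barrier in free energy (low modes after Grimme, 1 M) above the reactant at its lowest located minimum at ωB97M-V/def2-TZVP//B3LYP-D3(BJ)/def2-SVP in the gas phase.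

Does the barrier depend on the method? Keeping the structures of the saddle point and of the minima on both sides as B3LYP-D3(BJ)/def2-SVP gave them, the barrier in electronic energy above the reactant at its lowest located minimum in the gas phase is 13.5 kcal/mol at B3LYP-D3(BJ)/def2-SVP, 15.4 kcal/mol at B3LYP/6-31G(d), 15.4 kcal/mol at B3LYP-D3(BJ)/6-31G(d), 25.3 kcal/mol at M06-2X/def2-TZVP and 26.0 kcal/mol at ωB97M-V/def2-TZVP. Set against the level that made the geometries, in electronic energy in the gas phase, the change from B3LYP-D3(BJ)/def2-SVP to B3LYP/6-31G(d)//B3LYP-D3(BJ)/def2-SVP raises the barrier, counted from the reactant at its lowest located minimum, by 1.9 kcal/mol. Likewise, in electronic energy in the gas phase, the change from B3LYP-D3(BJ)/def2-SVP to B3LYP-D3(BJ)/6-31G(d)//B3LYP-D3(BJ)/def2-SVP raises the barrier, counted from the reactant at its lowest located minimum, by 1.9 kcal/mol. And in electronic energy in the gas phase, the change from B3LYP-D3(BJ)/def2-SVP to M06-2X/def2-TZVP//B3LYP-D3(BJ)/def2-SVP raises the barrier, counted from the reactant at its lowest located minimum, by 11.8 kcal/mol.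

Where does the step lead? The two minima show a reaction energy of -8.4 kcal/mol in electronic energy between the minima at the two ends of the path at B3LYP-D3(BJ)/def2-SVP in the gas phase. The same minima carry a reaction energy of 2.2 kcal/mol in electronic energy between the minima at the two ends of the path at ωB97M-V/def2-TZVP//B3LYP-D3(BJ)/def2-SVP in the gas phase. The two sides give a reaction energy of 1.5 kcal/mol in electronic energy between the separate, relaxed molecules of the two sides at ωB97M-V/def2-TZVP//B3LYP-D3(BJ)/def2-SVP in the gas phase. The blind forecast of 8.0 kcal/mol for the reaction energy in electronic energy between the separate, relaxed molecules of the two sides at ωB97M-V/def2-TZVP//B3LYP-D3(BJ)/def2-SVP in the gas phase lies 6.5 kcal/mol over the calculated value.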